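`N#Cc1cccc([C:7]#[N+:1][O-:2])c1.C[C:3]#[CH:4]>>C[c:3]1[o:2][n:1][c:7](-c2cccc(C#N)c2)[cH:4]1`

`N#Cc1cccc([C:7]#[N+:1][O-:2])c1.CO[C:3]#[CH:4]>>CO[c:3]1[o:2][n:1][c:7](-c2cccc(C#N)c2)[cH:4]1`

Read from left to right, both reactions drawn here are of one class: each is a 1,3-dipolar cycloaddition of a nitrile oxide to an alkyne.

The single change between the two structures is the group on C3: a methyl group in the methyl member, and in the methoxy member a methoxy group, joined to C3 through its oxygen. Everything else in the drawings is common to both. The nitrile oxide in each member is a benzene ring with two substituents in a meta relationship: the cyano group and the chain C7, N1, O2, in which C7 is triple-bonded to N1, N1 carries a formal positive charge and O2 a formal negative charge. The partner molecule is an alkyne with a triple bond between C3 and C4: propyne in the methyl member, methoxyethyne in the methoxy member. C4 carries a hydrogen atom. Two bonds form in each reaction, C7-C4 and O2-C3, and they join the ends of the chain C7, N1, O2 to the two alkyne carbons. No bond breaks outright: C7-N1 and C4-C3, triple as drawn, stand as ring bonds in the product. The changed group sits directly on a reacting atom: C3 is the atom at which O2-C3 forms. Each product is an isoxazole, a five-membered ring running O2, N1, C7, C4, C3. In it C7 bears the cyanophenyl ring, C4 its hydrogen, and C3 the methyl group in the methyl member and the methoxy group in the methoxy member.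

Gaps of 1.0 kcal/mol or less are left uncalled; both kinds of energy are computed on one set of geometries, optimised at B3LYP-D3(BJ)/def2-SVP, with the harmonic frequencies from there; the zero of both barriers is the separated molecules; the numbers compared are barriers at B3LYP-D3(BJ)/def2-SVP in the gas phase; for the free energies every molecule counts as an ideal gas at 1 atm and 298.15 K; two freely moving molecules have become one body at the saddle point, which trades translation and rotation for vibration, and the free energy counts this trade where the electronic energy does not.

In electronic energy one finds a barrier of 10.0 kcal/mol for the methyl member and of 7.5 kcal/mol for the methoxy member; the methoxy member's is the lower by 2.5 kcal/mol.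

In free energy, the methyl member has a barrier of 21.5 kcal/mol and the methoxy member one of 19.3 kcal/mol; the methoxy member's is the lower by 2.2 kcal/mol.

The barriers move by +11.5 kcal/mol for the methyl member and by +11.8 kcal/mol for the methoxy member between electronic energy and free energy; the methoxy member's barrier less the methyl member's makes a gap of -2.5 kcal/mol before the change and of -2.2 kcal/mol after, a move of 0.3 kcal/mol.

Across 182 counted pairs of 139 reactions in this class, the same change of the kind of energy moves a barrier by 12.2 kcal/mol in the median and a pair's gap by 0.6 kcal/mol, sizes without sign; eight of ten gaps move by 1.2 kcal/mol or less; where the gap is called in electronic energy, in 99 pairs, the order holds in free energy in 81, turns in 1 and is too close to call in 17; the count takes in this pair too.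

If a further pair of this class is in question, what the gap is in electronic energy serves as the estimate in free energy, and eight of ten stay within 1.2 kcal/mol of that; the barriers themselves move at least twice as far: 12.2 kcal/mol in the median against 0.6 kcal/mol; what is counted is what the change of the kind of energy does to a pair's gap, not the error of the harmonic treatment.

Here the gap moves by 0.3 kcal/mol, which is within the allowance of 1.2 kcal/mol; the methoxy member has the lower barrier in electronic energy and in free energy alike: the order holds.

How often such an estimate holds was counted on some computed cases of the class; for further cases it may hold less often.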